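In `c1ccc([C:2]#[N+:5][CH2-:3])cc1.C[C:7]#[C:4]CC#N>>C[C:7]1=[C:4](CC#N)[CH2:3][N:5]=[C:2]1c1ccccc1`, a phenyl group sits on C2 of the nitrile ylide, N5 links C2 to the methylene end C3, and on the alkyne C7 carries a methyl group while C4 carries a cyanomethyl group. Two new bonds form, C2-C7 and C3-C4. The drawn product holds a five-membered ring with a carbon-nitrogen double bond beside the phenyl group and a carbon-carbon double bond that bears the methyl and cyanomethyl groups. As drawn, from left to right, this step is a 1,3-dipolar cycloaddition of a nitrile ylide to an alkyne.

From these structures the forecaster reasoned that the filled orbital of the ylide would meet the empty orbital of the alkyne. An ylide pictured as bent should need only slight distortion to reach the transition state. The alkyne should need only slight bending of its substituents. The forecaster argued that the cyanomethyl group would activate the alkyne only weakly, so the barrier should stand above that of an electron-poor alkyne. Two pi bonds would be traded for two strong carbon-carbon sigma bonds. The forecaster thought that a high-energy dipole would be consumed and that the new ring would gain conjugation with the phenyl group. The step should therefore run downhill.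

Every energy from here on rests on one convention. The setting, unless another is named: electronic energy, ωB97M-V/def2-TZVP//B3LYP-D3(BJ)/def2-SVP, the gas phase, with a barrier measured from the separated molecules. The calculation finds a 9.3 kcal/mol barrier in electronic energy above the separated molecules at ωB97M-V/def2-TZVP//B3LYP-D3(BJ)/def2-SVP in the gas phase. The blind forecast of 9.0 kcal/mol for the barrier in electronic energy above the separated molecules at ωB97M-V/def2-TZVP//B3LYP-D3(BJ)/def2-SVP in the gas phase was 0.3 kcal/mol too low, which counts as a hit. The ladder of energies starts from this bare electronic value. Its next rung is a 10.3 kcal/mol barrier in electronic energy with zero-point energy above the separated molecules at ωB97M-V/def2-TZVP//B3LYP-D3(BJ)/def2-SVP in the gas phase. Then comes a 9.9 kcal/mol barrier in enthalpy above the separated molecules at ωB97M-V/def2-TZVP//B3LYP-D3(BJ)/def2-SVP in the gas phase. The harmonic free energy shows a 23.0 kcal/mol barrier in free energy (harmonic, 1 atm) above the separated molecules at ωB97M-V/def2-TZVP//B3LYP-D3(BJ)/def2-SVP in the gas phase. Treating the low modes after Grimme gives a 23.8 kcal/mol barrier in free energy (low modes after Grimme, 1 atm) above the separated molecules at ωB97M-V/def2-TZVP//B3LYP-D3(BJ)/def2-SVP in the gas phase. The standard state of a free energy for dissolved molecules is a solute concentration of unit molarity, whereas a gas refers to a fixed pressure. On that standard state the harmonic treatment gives a 21.1 kcal/mol barrier in free energy (harmonic, 1 M) above the separated molecules at ωB97M-V/def2-TZVP//B3LYP-D3(BJ)/def2-SVP in the gas phase. The Grimme treatment on that standard state gives a 21.9 kcal/mol barrier in free energy (low modes after Grimme, 1 M) above the separated molecules at ωB97M-V/def2-TZVP//B3LYP-D3(BJ)/def2-SVP in the gas phase.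

All of these barriers start from the separated molecules. The two partners can also meet in a complex at the reactant end of the path, and that minimum offers a second zero. Counted from there, the electronic energy shows a 15.1 kcal/mol barrier in electronic energy above the complex of the two partners at ωB97M-V/def2-TZVP//B3LYP-D3(BJ)/def2-SVP in the gas phase. The enthalpy shows a 14.5 kcal/mol barrier in enthalpy above the complex of the two partners at ωB97M-V/def2-TZVP//B3LYP-D3(BJ)/def2-SVP in the gas phase. The Grimme treatment at the same zero shows a 17.1 kcal/mol barrier in free energy (low modes after Grimme, 1 atm) above the complex of the two partners at ωB97M-V/def2-TZVP//B3LYP-D3(BJ)/def2-SVP in the gas phase.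

Beyond the saddle point the path leads on to the ring. The step has a reaction energy of -88.6 kcal/mol in electronic energy between the minima at the two ends of the path at ωB97M-V/def2-TZVP//B3LYP-D3(BJ)/def2-SVP in the gas phase. It also has a reaction energy of -83.5 kcal/mol in electronic energy between the minima at the two ends of the path at B3LYP-D3(BJ)/def2-SVP in the gas phase. The two sides have a reaction energy of -94.6 kcal/mol in electronic energy between the separate, relaxed molecules of the two sides at ωB97M-V/def2-TZVP//B3LYP-D3(BJ)/def2-SVP in the gas phase. The blind forecast of -68.0 kcal/mol for the reaction energy in electronic energy between the separate, relaxed molecules of the two sides at ωB97M-V/def2-TZVP//B3LYP-D3(BJ)/def2-SVP in the gas phase was 26.6 kcal/mol too high.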